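`O=[c:7]1[o:9][n:2][c:3](-[c:4]2ccccc2Br)[o:5]1`

Study notes on this step. C3 carries the aryl group through C4, a phenyl ring with bromine on the carbon next to C4, and C7 carries a carbonyl oxygen outside the ring. The step as drawn: `O=[c:7]1[o:9][n:2][c:3](-[c:4]2ccccc2Br)[o:5]1>>O=[C:7]=[O:9].Brc1cccc[c:4]1[N:2]=[C:3]=[O:5]`. As drawn, from left to right, this step is a loss of carbon dioxide from a dioxazolone to an isocyanate (the Lossen type). The reactant holds a five-membered ring of two carbons, two oxygens and one nitrogen. In that ring C7 lies between O5 and O9, and N2 lies between O9 and C3. The product side has two separate molecules. One is carbon dioxide, made of C7, its carbonyl oxygen and O9. The other is the aryl isocyanate, where C3 stands between N2 and O5 and N2 carries the aryl ring. C4-N2 is the one new bond: the aryl carbon C4 passes from C3 to N2, and C4-C3 breaks. N2-O9 breaks, which parts the nitrogen from the oxygen that leaves with carbon dioxide. C7-O5 breaks as well, which parts two ring atoms that end up in different products. O9-C7 rises to a double bond, beside the carbonyl already on C7. C3-O5 rises to a double bond as well. All energies are electronic energies in the gas phase; reaction energies are differences between the separate, relaxed molecules of the two sides; one set of geometries, optimised at B3LYP-D3(BJ)/def2-SVP, serves both levels. This step's reaction energy is -46.3 kcal/mol at B3LYP-D3(BJ)/def2-SVP and -43.3 kcal/mol at ωB97M-V/def2-TZVP; the shift is +3.0 kcal/mol. In this class, with 256 steps counted, the median shift is +3.1 kcal/mol, with eight of ten between +2.8 kcal/mol and +3.5 kcal/mol; this step is among those counted and lies inside that span. For a further step of this class, add 3.1 kcal/mol to its reaction energy at B3LYP-D3(BJ)/def2-SVP to estimate the one at ωB97M-V/def2-TZVP, with a margin of 0.4 kcal/mol, as far as that span reaches from the median; the margin tells how well the one level can stand in for the other in this class, not how accurate either is. For this step the rule yields -46.3 kcal/mol plus 3.1 kcal/mol, that is -43.2 kcal/mol, where ωB97M-V/def2-TZVP gives -43.3 kcal/mol, a gap of 0.1 kcal/mol, inside the margin.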